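`O=[C:4]=[CH2:7].ClC=[C:9]=[O:8]`

The bonds to deal with are these: C7-C9 forms, C4-O8 forms, C7-C4 drops to a single bond, and C9-O8 drops to a single bond. Nothing comes apart outright, and no atom leaves. The whole change, written out, is `O=[C:4]=[CH2:7].ClC=[C:9]=[O:8]>>O=[C:4]1[CH2:7]/[C:9](=C/Cl)[O:8]1`.

Now the two molecules. The first is ketene itself, `O=[C:4]=[CH2:7]`, a plain chain of three heavy atoms: the methylene carbon C7, the central carbon C4, and an oxygen that carries no label because none of its bonds to a new partner is made. It has no substituent at all, just two hydrogens on C7. The second is chloroketene, `ClC=[C:9]=[O:8]`, built on the same chain. Its central carbon is C9 and its oxygen is O8. The outer carbon of this chain carries no label; it bears one chlorine and one hydrogen. The chlorine therefore sits on neither reacting atom, but on the carbon next door to C9.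

Each molecule gives two neighbouring atoms to the new ring: C7 and C4 from ketene, C9 and O8 from chloroketene. The product is `O=[C:4]1[CH2:7]/[C:9](=C/Cl)[O:8]1`, and it contains a four-membered ring. Walking round it, the order of atoms is C4, C7, C9, O8, and back to C4. The unlabelled oxygen stays on C4 as a carbonyl, which makes C4 the carbonyl carbon of a cyclic ester, with O8 as the ring oxygen. C7 keeps its two hydrogens and is now a ring methylene between C4 and C9. C9 keeps its double bond to the outer carbon, which now stands outside the ring, and the chlorine and the hydrogen stay on that outer carbon.

A card of this reaction's class is counted over 47 reactions that we have computed ourselves, each with a path that joins its two ends; each is, as drawn, a [2+2] cycloaddition of two ketenes to a 4-alkylidene beta-lactone (the diketene type); all of them pair two ketenes with at most one group each, and have a halogen as their varied group. At ωB97M-V/def2-TZVP//B3LYP-D3(BJ)/def2-SVP in the gas phase, all energies are electronic; a barrier counts from the separated molecules. On the card the middle eight tenths of the barriers run from 9.3 kcal/mol to 18.6 kcal/mol, around a median of 13.7 kcal/mol. With each member left out in turn, the median of the others misses its barrier by 2.9 kcal/mol on the mean and comes within two kcal/mol for 40% of them. The card's estimate for this reaction, made without it, comes to 13.6 kcal/mol. Calculated, the barrier is 15.3 kcal/mol. Among the card's barriers this one lies inside the span that holds eight of ten. The estimate is 1.7 kcal/mol too low; this miss is smaller than the card's mean error, 2.9 kcal/mol. At the saddle point, C7-C9: between 1.64 Å and 1.92 Å in eight of ten of the card's reactions, 1.79 Å by the card's estimate, 1.61 Å in the calculation; C4-O8: between 2.35 Å and 2.60 Å in eight of ten of the card's reactions, 2.45 Å by the card's estimate, 2.40 Å in the calculation. Judged by how far the bond changes have come, the transition state is central.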